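`CC(=O)/[CH:7]=[N+:1](\C)[CH2-:2].FC(F)(F)[C:4]#[CH:9]>>CC(=O)[C@@H:7]1[N:1](C)[CH2:2][CH:9]=[C:4]1C(F)(F)F`

`C/[N+:1]([CH2-:2])=[CH:7]\[C:5](C)=O.CO[C:4]#[CH:9]>>CO[C:4]1=[CH:9][CH2:2][N:1](C)[C@@H:7]1[C:5](C)=O`

Taken from left to right as drawn, each of the two reactions is a 1,3-dipolar cycloaddition of an azomethine ylide to an alkyne.

The single change between the two structures is the group on C4 of the alkyne: a trifluoromethyl group in the trifluoromethyl member, and a methoxy group, bound through its oxygen, in the methoxy member. In each member the left-hand side holds two molecules. One is the ylide, a chain of C7, N1 and C2, with a double bond between C7 and N1, a positive formal charge on N1, a negative formal charge on the methylene end C2, an acetyl group on C7 and a methyl group on N1. The other is the terminal alkyne, with a triple bond C4-C9 and a hydrogen on C9. The right-hand side holds one neutral molecule. It contains a five-membered ring with one nitrogen atom. The new bonds, in both reactions, are C7-C4 and C2-C9. C4-C9 drops to a double bond. The double bond between C7 and N1 is lost, a single bond stands in its place, and both formal charges are gone. The changed group stands directly on C4, an atom whose bonds change: on the left-hand side at one end of the triple bond, on the right-hand side on the ring atom bonded to C7 and C9.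

The four numbers rest on the structures optimised at B3LYP-D3(BJ)/def2-SVP, on which the harmonic frequencies are computed at the same level; a difference of 1.0 kcal/mol or less is too close to call; above that, the lower reaction energy is the more negative or less positive one; what is compared throughout is the reaction energy at B3LYP-D3(BJ)/def2-SVP in the gas phase; right-hand side less left-hand side, taken between the separate, relaxed molecules of the two sides: that is either member's reaction energy; free energy is meant at 298.15 K, with each molecule as an ideal gas at 1 atm; two molecules end as one in both reactions: translation and rotation are given up for vibration, a loss of entropy that the free energy counts and the electronic energy does not. Taken in electronic energy, the reaction energy is -78.8 kcal/mol in the trifluoromethyl member's case and -79.4 kcal/mol in the methoxy member's, 0.6 kcal/mol from each other: no lower member is named. In free energy the reaction energy of the trifluoromethyl member is -62.3 kcal/mol and that of the methoxy member -61.2 kcal/mol: a difference of 1.1 kcal/mol, and the trifluoromethyl member lies lower. Run the methoxy member's reaction forwards and the trifluoromethyl member's backwards, on paper: the energy of that exchange is the methoxy member's reaction energy less the trifluoromethyl member's. On going from electronic energy to free energy the reaction energy of the trifluoromethyl member shifts by +16.5 kcal/mol, the one of the methoxy member by +18.2 kcal/mol; the difference was -0.6 kcal/mol and becomes +1.1 kcal/mol: a change of 1.7 kcal/mol. In this class, where 545 pairs of 374 reactions are counted, signs aside, the median is 17.7 kcal/mol for a reaction energy's shift and 0.7 kcal/mol for a difference's change, and 1.6 kcal/mol bounds the change in eight pairs out of ten; for the 468 pairs that can be ranked in electronic energy, the ranking in free energy is the same in 429, reversed in none and too close to call in 39; the pairs counted for the class include this pair. In the case of one more pair from this class, estimate the difference in free energy by the one in electronic energy; eight times out of ten the two lie within 1.6 kcal/mol; of the 468 ranked pairs the ranking survives in 429; one reaction energy alone shifts by 17.7 kcal/mol in the median, at least double the 0.7 kcal/mol of a difference; agreement between the two settings is counted; the accuracy of the harmonic treatment is a separate matter. This pair: a change of 1.7 kcal/mol in the difference, outside the 1.6 kcal/mol that covers eight pairs in ten; the call is too close in electronic energy; in free energy the lower reaction energy belongs to the trifluoromethyl member.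

How often such an estimate holds was counted on some computed cases of the class; for further cases it may hold less often.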